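On the board, the bonds to make and break in `COc1nc(C[OH:4])c(C)nc1NS(=O)(=O)c1cccc(Cl)c1Cl.CN(C)c1cc[n+:1]([C:6](C)=O)cc1.CC(C)C(=O)[O-:7]>>COc1nc(C[O:4][C:6](C)=O)c(C)nc1NS(=O)(=O)c1cccc(Cl)c1Cl.CC(C)C(=O)[OH:7].CN(C)c1cc[n:1]cc1` are these: O4-C6 forms, H4-O7 forms, C6-N1 breaks and O4-H4 breaks. The drawing shows an acyl transfer from an acyl pyridinium ion to an alcohol, with a carboxylate taking the proton.

Now we look at what sits on the reacting atoms. In the substrate, O4 carries H4 and is joined to a methylene carbon on a six-membered ring with two ring nitrogens. That ring also bears a methyl group on the neighbouring carbon, a methoxy group and a sulfonamide nitrogen. In the acetyl dimethylaminopyridinium, C6 carries a methyl group and a carbonyl oxygen, and its third bond goes to N1, the ring nitrogen with the formal positive charge. The dimethylamino group stands on the ring carbon opposite N1. In the isobutyrate, O7 bears the formal negative charge. In the products, O4 is bonded to C6, O7 is bonded to the former H4, and N1 is a neutral ring nitrogen.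

What do we find at the saddle point? How long is O4-C6 there, and how long is C6-N1? How long are the bonds on either side of H4? The saddle point shows O4-C6 of length 1.94 Å and H4-O7 at 1.26 Å and C6-N1 at 1.52 Å and O4-H4 at 1.15 Å. Beside it we set the reactant, with a C6-N1 distance of 1.45 Å at the start of the path and an O4-H4 distance of 1.00 Å at the start of the path. The product side has an O4-C6 separation of 1.36 Å at the path's end and an H4-O7 distance of 0.98 Å at the path's end.

We want a second measure of these bonds. Bond orders are Wiberg's, taken from GFN2-xTB. How far has each bond changed at the saddle point? On the side of the forming bonds stand a bond order of 0.32 for O4-C6 at the transition state and a bond order of 0.36 for H4-O7. On the side of the breaking bonds stand a bond order of 0.84 for C6-N1 and a bond order of 0.47 for O4-H4.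

How high does the barrier lie, and where does the step end? Values are gas-phase electronic energy, counted from the reactant-side minimum; at the reactant end the molecules form a single complex. Geometries and energies were produced by OrbMol v2 (a neural network potential). The potential aims to copy ωB97M-V with def2-TZVPD. Each electronic energy carries a correction from a small network trained on like steps at the potential's target DFT level. The calculation shows a 7.7 kcal/mol barrier. For the step as a whole we have a reaction energy that comes to -17.7 kcal/mol between the minima at either end, the products lying together as one complex. Only one starting conformer and arrangement of the partners was followed. Electronic energies include no zero-point energy, while a hydrogen moves in this step. The path ends with the pyridine off the carbon, and a shallow adduct in between cannot be ruled out at the reference level.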